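`C[S:2]C1CC1.C[C:7](=[O:4])[O:3][OH:8]`

Two molecules meet in this case, and the surroundings of the reacting atoms can be read from the drawing. S2 carries a methyl group and a cyclopropyl ring. In the other molecule, O8 is bonded to H8 and to O3, and O3 is bonded to C7, which also carries a methyl group and the carbonyl oxygen O4. The reaction as drawn is `C[S:2]C1CC1.C[C:7](=[O:4])[O:3][OH:8]>>C[S@:2](C1CC1)=[O:8].C[C:7]([OH:4])=[O:3]`. The step drawn here, read from left to right, is an oxidation of a sulfide or thiophene at sulfur by a peracid. S2-O8 forms and H8-O4 forms, while O8-H8 and O8-O3 break, all in the same step. In the acid on the right, C7-O4 drops to a single bond and O3-C7 rises to a double bond.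

The forecaster pictured one concerted step with the proton transfer built into the same transition structure, so that no charged intermediate would be needed. The forecaster reasoned that the methyl and cyclopropyl groups should leave the sulfur electron rich and a good nucleophile. The forecaster thought that the acetyl group should make O8 electrophilic. It expected a barrier somewhat lowered by the electron-rich sulfur. The forecaster argued that a weak oxygen-oxygen bond would be traded for a strong sulfur-oxygen bond and an ordinary acid oxygen-hydrogen bond, so the step should be strongly exothermic.

Several numbers can be quoted for this one saddle point, and each names a different quantity. The level is ωB97M-V/def2-TZVP//B3LYP-D3(BJ)/def2-SVP in the gas phase and the energies are given in electronic energy, unless something else is named; a barrier is counted from the separated molecules. The bare electronic energy of the saddle point gives a barrier of 14.0 kcal/mol in electronic energy above the separated molecules at ωB97M-V/def2-TZVP//B3LYP-D3(BJ)/def2-SVP in the gas phase. The blind forecast of 14.0 kcal/mol for the barrier in electronic energy above the separated molecules at ωB97M-V/def2-TZVP//B3LYP-D3(BJ)/def2-SVP in the gas phase was exactly right, which counts as a hit. Zero-point energy comes in next, with a barrier of 14.0 kcal/mol in electronic energy with zero-point energy above the separated molecules at ωB97M-V/def2-TZVP//B3LYP-D3(BJ)/def2-SVP in the gas phase. The enthalpy gives a barrier of 14.0 kcal/mol in enthalpy above the separated molecules at ωB97M-V/def2-TZVP//B3LYP-D3(BJ)/def2-SVP in the gas phase.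

The free energy of activation is the difference in free energy between the transition state and the separated reactants, the quantity that transition-state theory ties to the rate constant. The harmonic treatment yields a barrier of 25.4 kcal/mol in free energy (harmonic, 1 atm) above the separated molecules at ωB97M-V/def2-TZVP//B3LYP-D3(BJ)/def2-SVP in the gas phase. The treatment of the low modes comes next, with a barrier of 26.5 kcal/mol in free energy (low modes after Grimme, 1 atm) above the separated molecules at ωB97M-V/def2-TZVP//B3LYP-D3(BJ)/def2-SVP in the gas phase. A change of standard state brings a barrier of 23.5 kcal/mol in free energy (harmonic, 1 M) above the separated molecules at ωB97M-V/def2-TZVP//B3LYP-D3(BJ)/def2-SVP in the gas phase. Both choices combined lead to a barrier of 24.6 kcal/mol in free energy (low modes after Grimme, 1 M) above the separated molecules at ωB97M-V/def2-TZVP//B3LYP-D3(BJ)/def2-SVP in the gas phase.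

The step leads to a -45.2 kcal/mol reaction energy in electronic energy between the separate, relaxed molecules of the two sides at ωB97M-V/def2-TZVP//B3LYP-D3(BJ)/def2-SVP in the gas phase. The blind forecast of -52.0 kcal/mol for the reaction energy in electronic energy between the separate, relaxed molecules of the two sides at ωB97M-V/def2-TZVP//B3LYP-D3(BJ)/def2-SVP in the gas phase was 6.8 kcal/mol too low. The path itself closes with a -53.3 kcal/mol reaction energy in electronic energy between the minima at the two ends of the path at ωB97M-V/def2-TZVP//B3LYP-D3(BJ)/def2-SVP in the gas phase. The step also carries a -42.9 kcal/mol reaction energy in electronic energy between the minima at the two ends of the path at B3LYP-D3(BJ)/def2-SVP in the gas phase.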